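In `COC(=O)C1(C(=O)OC)CC[C:9](=[O+:5][O-:2])CC1>>COC(=O)C1(C(=O)OC)CC[C:9]2(CC1)[O:5][O:2]2` the reacting atoms are C9, O5 and O2, and the groups next to them are the two methylene groups of the ring, one on each side of C9. The step drawn here, read from left to right, is a closure of a carbonyl oxide to a dioxirane. The left-hand molecule is built on a six-membered carbon ring. One ring carbon carries two methyl ester groups and lies three bonds from C9 in either direction round the ring. C9 bears no hydrogen and has three neighbours on the left: the two methylene carbons and O5, to which it is drawn with a double bond. O5 carries a formal positive charge and is joined by a single bond to O2, a terminal oxygen that carries a formal negative charge and has no other neighbour. The two formal charges cancel, and the molecule as a whole is neutral. The right-hand molecule has no formal charges. It contains a three-membered ring of one carbon and two oxygen atoms, spiro-fused to a six-membered carbon ring. C9 is the atom shared by the two rings and has four neighbours: the two methylene carbons, O5 and O2. O2 has two neighbours on the right, C9 and O5. C9-O2 is the one new bond, and it closes the dioxirane. C9-O5 drops to a single bond. No connection between two atoms is gone on the right-hand side. A reaction energy is the difference between the reactant and the product, each at its lowest located minimum; both levels are run on one set of geometries, from B3LYP-D3(BJ)/def2-SVP; the comparison is of electronic energies in the gas phase. From B3LYP-D3(BJ)/def2-SVP to ωB97M-V/def2-TZVP this step's reaction energy goes from -21.0 kcal/mol to -25.6 kcal/mol: the reaction energy shifts by -4.6 kcal/mol. In this class, with 32 steps counted, the same change of level shifts the reaction energy by -4.6 kcal/mol in the median, by -5.9 kcal/mol to -3.8 kcal/mol in eight of ten; this step is among those counted and lies inside that span. Given a further step of the class, its reaction energy at B3LYP-D3(BJ)/def2-SVP less 4.6 kcal/mol stands for the one at ωB97M-V/def2-TZVP, usually to within 1.3 kcal/mol, as far as that span reaches from the median; what the margin covers is the shift's spread among the counted steps, not the error of either level. Worked on this step, -21.0 kcal/mol less 4.6 kcal/mol makes -25.6 kcal/mol: the value at ωB97M-V/def2-TZVP, to the tenth; without the median shift the two values lie 4.6 kcal/mol apart.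

How often such an estimate holds was counted on some computed cases of the class; for further cases it may hold less often.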